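Question: for the loss of dinitrogen from the acyl azide `COC(=O)C[C@H](C)C(=O)N=[N+]=[N-]`, how high is the barrier, and what does the transition state look like?

The forecaster could see the drawn structures, the list of bonds that change, the level of theory and the medium. It could see no energy, no length and no bond order. The labelled reaction is `COC(=O)C[C@H:7](C)[C:9](=O)[N:3]=[N+:6]=[N-:2]>>COC(=O)C[C@H:7](C)[N:3]=[C:9]=O.[N:6]#[N:2]`. Read off the drawing, the carbonyl carbon C9 carries the stereogenic carbon C7 on one side and the azide nitrogen N3 on the other. In the product `COC(=O)C[C@H:7](C)[N:3]=[C:9]=O` the carbon C7 sits on N3, and N6 and N2 have left as `[N:6]#[N:2]`. In terms of bonds, C7-N3 forms, C7-C9 breaks and N3-N6 breaks. The ester group stands beyond a methylene group from C7 and appears unchanged on both sides.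

The forecaster reasoned that the barrier would be governed by the need to stretch the nitrogen-nitrogen bond before the migrating carbon has built up bonding to N3. It thought that the driving force from forming dinitrogen should keep the barrier moderate. The forecaster judged the secondary carbon C7 a somewhat better migrating group than a primary one, and it expected neither help nor penalty from the remote ester group. For the geometry, the forecaster pictured C7-C9 as elongated but still partly bonded, and it expected the new C7-N3 contact to be the longer of the two distances. The forecaster assumed that bond breaking and bond forming would each be advanced to a similar, intermediate degree, so it expected a central transition state.

Now the calculation, beginning with the geometry of the saddle point. The optimised structure has a single imaginary frequency of 543i cm-1. For the migrating carbon and its new partner it shows C7-N3 measuring 2.19 Å at the transition state, against C7-N3 measuring 1.45 Å at the product end of the path. On that distance, the blind forecast of 2.05 Å for C7-N3 at the transition state came out 0.14 Å too short, which counts as a hit. The bond that C7 gives up is next: the computed structures have C7-C9 measuring 1.52 Å at the reactant end of the path and C7-C9 measuring 1.60 Å at the transition state. The forecast of 1.85 Å for C7-C9 came out 0.25 Å too long. The third bond joins N3 to the departing dinitrogen, and here the path runs from N3-N6 measuring 1.24 Å at the reactant end of the path to N3-N6 measuring 1.80 Å at the transition state.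

How far has each bond come at this point? A convention is needed for that question: charges are IAO charges and bond orders are Wiberg bond orders in the IAO basis, at B3LYP-D3(BJ)/def2-SVP. By that count, N3-N6 has made 67% of its change in bond order at the transition state. For the two bonds at the migrating carbon, C7-N3 has made 15% of its change in bond order, and C7-C9 has made 21% of its change in bond order. In direct comparison, the bond order of N3-N6 at the transition state, 0.48, is smaller than that of C7-C9, 0.76. The motion across the saddle point can be divided up among the same bonds: of the stretching of the three forming and breaking bonds in the imaginary mode, N3-N6 makes up 75%. As for the sequence, along the path N3-N6 changes before C7-N3, and along the path N3-N6 changes before C7-C9. Over the whole set, the three forming and breaking bonds have made 34% of their change in bond order on average at the transition state. Where the saddle point lies on the path is thereby addressed: the blind forecast that the transition state would be central does not hold: the saddle point is early.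

The charges at the leaving end can be set side by side as well. The calculation assigns 0.36 e on N6 at the reactant end of the path and 0.14 e on N6 at the transition state. For the nitrogen that stays it finds -0.32 e on N3 at the reactant end of the path and -0.25 e on N3 at the transition state.

What remains is the energy, and its convention comes with it: barriers are counted from the reactant at its lowest located minimum; unless something else is named they are given in electronic energy, in the gas phase, at ωB97M-V/def2-TZVP//B3LYP-D3(BJ)/def2-SVP. Across the whole step the computed result is a reaction energy of -52.0 kcal/mol in electronic energy between the separate, relaxed molecules of the two sides at ωB97M-V/def2-TZVP//B3LYP-D3(BJ)/def2-SVP in the gas phase. The climb to the saddle point comes out as a barrier of 27.8 kcal/mol in electronic energy above the reactant at its lowest located minimum at ωB97M-V/def2-TZVP//B3LYP-D3(BJ)/def2-SVP in the gas phase. Regarding this height, the blind forecast of 28.0 kcal/mol for the barrier in electronic energy above the reactant at its lowest located minimum at ωB97M-V/def2-TZVP//B3LYP-D3(BJ)/def2-SVP in the gas phase came out 0.2 kcal/mol too high, which counts as a hit.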